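Begin at the reactant end of the path, before any bond has started to change. What do you have in front of you? One neutral molecule on the left, two molecules on the right: `C[C@@:3]12[CH:10]=[CH:5][C@@H:6]([O:7][C:1]1=O)[CH:4]=[C:9]2C(F)(F)F>>C[c:3]1[cH:10][cH:5][cH:6][cH:4][c:9]1C(F)(F)F.O=[C:1]=[O:7]`. As drawn, from left to right, this step is a retro-Diels-Alder loss of carbon dioxide from the bicyclic adduct of a 2-pyrone and an alkyne.

Now read the reactant atom by atom, with a pencil in your hand. Start with C3 and C6. These are the two bridgehead atoms, and you can count three bridges running between them. One bridge is C10 and C5, joined by a drawn double bond. Another is C4 and C9, also joined by a drawn double bond. The remaining bridge is C1 and O7, and that is the ester group: C1 carries a doubly bonded oxygen and a single bond to O7.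

Walk round the atoms C3, C10, C5, C6, C4 and C9 and you are back at C3: a six-membered ring of carbon atoms. Walk instead from C3 through C1, O7, C6, C5 and C10 and you get a second six-membered ring, with the ester group in it.

What sits on the reacting atoms? C3 carries a methyl group, and C6 carries a hydrogen atom. Look next door as well. C9, the neighbour of C3, carries the trifluoromethyl group, while C4, the neighbour of C6, carries a hydrogen atom. C10 and C5 each carry a hydrogen atom too. So the two bridgeheads are different ends: a methyl group and a trifluoromethyl group stand at the C3 end, and hydrogen atoms stand at the C6 end.

Which bonds have to go to reach the right-hand side? Compare the two sides and you find two. C3-C1 breaks, and C6-O7 breaks. These are the two bonds that tie the ester bridge to the bridgeheads. Does any new bond form between atoms that were apart? The drawing has none.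

What becomes of the pieces of the molecule? C1 and O7 stay joined, O7-C1 rises to a double bond, and these two atoms leave with the carbonyl oxygen as carbon dioxide. The six carbon atoms of the ring stay in place and are drawn as a benzene ring. The methyl group remains on C3, the trifluoromethyl group on the neighbouring C9, and C6 keeps its hydrogen atom. The bonds to watch along the path are C3-C1 and C6-O7.

How far a bond has come means the share that it has made of its change in Wiberg bond order between the path's two ends; energies are electronic, at B3LYP-D3(BJ)/def2-SVP, in the gas phase, counted from the minimum at the reactant end of the path. The barrier comes to 14.9 kcal/mol, the reaction energy to -54.1 kcal/mol. The saddle point in numbers: C3-C1 1.80 Å (bond order 0.60) and C6-O7 1.89 Å (bond order 0.47). At the saddle point the two breaking bonds have come 40% of their way on the mean; its class, 372 steps computed alike, has a median of 39%, with eight of ten from 36% to 41%: this step lies at the upper edge of that span, within a point of its end. Halved at the median of their reaction energies, -53.4 kcal/mol, these steps show a median of 39% at the saddle points of the more downhill half and of 39% in the other half: within a point of each other: in this class the two halves do not part; this step is of the more downhill half. Three classes, computed alike and ordered by their median reaction energies, each with that median and, behind it, the median of how far the bonds have come at its saddle points: this step's own class, 372 steps: -53.4 kcal/mol, 39%; 1,493 steps of the kind a 1,3-dipolar cycloaddition of a nitrile oxide to an alkene: -34.6 kcal/mol, 26%; 79 steps of the kind a 1,3-dipolar cycloaddition of nitrous oxide to an alkene: +0.9 kcal/mol, 42%. In 0 of every 100 steps of this step's class the bond that stands in C3-C1's place is further along at the saddle point than the one in C6-O7's, in 83 the other way round; in 17 the two are level or no call can be made; in this step C6-O7 is the further along. Within 3 points of the median of this step's class: there lie eight of ten or more of its steps, and so much a next step of the class has to allow for. At the more reliable ωB97M-V/def2-TZVP the median reaction energy for the 1,3-dipolar cycloaddition of a nitrile oxide to an alkene would be about -45 kcal/mol in place of -34.6 kcal/mol. At ωB97M-V/def2-TZVP the median reaction energy for the 1,3-dipolar cycloaddition of nitrous oxide to an alkene would be about -5 kcal/mol in place of +0.9 kcal/mol, so over half of the steps counted for it are downhill, not uphill.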